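`O=[C:8]=[CH:3]Br.CCC[CH:7]=[O:9]>>CCC[C@@H:7]1[C@@H:3](Br)[C:8](=O)[O:9]1`

`O=[C:8]=[CH:3]F.CCC[CH:7]=[O:9]>>CCC[C@H:7]1[C@H:3](F)[C:8](=O)[O:9]1`

One class holds both reactions shown: taken from left to right as drawn, either one is a [2+2] cycloaddition of a ketene with a carbonyl compound to a beta-lactone.

Same in the bromo member and the fluoro member: the left-hand side holds the four-carbon aldehyde, carbonyl carbon C7 and oxygen O9, beside a ketene with central carbon C8 and end carbon C3. The right-hand side of each is a single molecule, a beta-lactone with a four-membered ring. Its ring atoms are C3, C7, O9 and C8. New on the right: C3-C7 and C8-O9, which form in both reactions. C3-C8 drops to a single bond, and so does C7-O9. The one changed group is the halogen: bromine in the bromo member, fluorine in the fluoro member. On both sides it sits on C3, directly on an atom whose bonds change.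

Only the kind of energy changes; level and medium stay B3LYP-D3(BJ)/def2-SVP and the gas phase; a difference of 1.0 kcal/mol or less is too close to call; above that, the lower reaction energy is the more negative or less positive one; the same structures, optimised at B3LYP-D3(BJ)/def2-SVP, are used for both kinds of energy, and the harmonic frequencies come from that level; one definition serves both members: right-hand side less left-hand side, taken between the separate, relaxed molecules of the two sides; free energy is meant at 298.15 K, with each molecule as an ideal gas at 1 atm; two molecules end as one in both reactions: translation and rotation are given up for vibration, a loss of entropy that the free energy counts and the electronic energy does not.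

The reaction energies in electronic energy are -35.8 kcal/mol (the bromo member) and -43.8 kcal/mol (the fluoro member); the two differ by 8.0 kcal/mol, with the fluoro member the lower.

In free energy the reaction energy of the bromo member is -17.8 kcal/mol and that of the fluoro member -25.8 kcal/mol, so that the fluoro member lies 8.0 kcal/mol lower.

Subtracting the bromo member's reaction energy from the fluoro member's gives the energy of a formal exchange: the fluoro member's reaction forwards, the bromo member's backwards.

The bromo member's reaction energy shifts by +18.0 kcal/mol between electronic energy and free energy; the fluoro member's shifts by +18.0 kcal/mol: the difference stays at -8.0 kcal/mol, the same to the tenth.

Within the class (461 counted pairs from 357 reactions), this change of the kind of energy shifts a reaction energy by 18.1 kcal/mol and the difference within a pair by 0.3 kcal/mol, median sizes; in eight pairs out of ten the difference changes by at most 0.7 kcal/mol; of 393 pairs with a lower member in electronic energy, that member is still the lower in free energy in 378, the other one in none, and the call is too close in 15; this pair was itself counted.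

Given a further pair from this class, the difference in electronic energy serves as the estimate in free energy, to within 0.7 kcal/mol eight times out of ten; of the 393 ranked pairs the ranking survives in 378; for a single reaction energy the median shift is 18.1 kcal/mol, two times the difference's 0.3 kcal/mol or more; whether the harmonic treatment is right in itself, these counts do not say.

The rule holds exactly here: the difference is the same to the tenth at both settings; in electronic energy as in free energy, the lower reaction energy belongs to the fluoro member.

How often such an estimate holds was counted on some computed cases of the class; for further cases it may hold less often.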